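`Cl[C:6]#[N+:3][O-:2].CO[C:1]1=[CH:7]C(=O)CCC1>>CO[C@@:1]12CCCC(=O)[C@@H:7]1[O:2][N:3]=[C:6]2Cl`

`[CH:6]#[N+:3][O-:2].CO[C:1]1=[CH:7]C(=O)CCC1>>CO[C@@:1]12CCCC(=O)[C@@H:7]1[O:2][N:3]=[CH:6]2`

Each of the two reactions drawn here, read from left to right, is a 1,3-dipolar cycloaddition of a nitrile oxide to an alkene.

The chloro member and the hydrogen member share one alkene partner: a six-membered carbocyclic ketone whose ring holds a carbon-carbon double bond between C1 and C7. C1 carries a methoxy group, and C7 carries a hydrogen atom and is joined to the ketone carbon. Both members also share the reacting chain of the nitrile oxide, which runs from O2 through N3 to C6, with a formal negative charge on O2, a formal positive charge on N3 and a triple bond between N3 and C6. No bond breaks in either reaction. C6-C1 forms and O2-C7 forms. C1-C7 drops to a single bond, and C6-N3 drops to a double bond. The one group that is changed stands on C6: a chlorine atom in the chloro member, a hydrogen atom in the hydrogen member. It therefore sits directly on a reacting atom, C6 being one end of the new bond C6-C1. Each product is a fused bicycle, in which the new five-membered ring of C1, C7, O2, N3 and C6 shares C1-C7 with the six-membered ring of the ketone. There, C1 bears the methoxy group, C7 a hydrogen atom, and C6 the chlorine or hydrogen atom of its member.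

Which barrier is the lower is said only for gaps over 1.0 kcal/mol; the level B3LYP-D3(BJ)/def2-SVP and the gas phase apply to every barrier here; either member's barrier starts from the separated molecules; no structure is optimised anew for the other kind of energy: geometries and harmonic frequencies are those of B3LYP-D3(BJ)/def2-SVP; a free energy here means 298.15 K and an ideal gas at 1 atm for every molecule; at the saddle point the two molecules move as one: of two molecules' translation and rotation only one molecule's is left, and the free energy counts that loss where the electronic energy does not.

The chloro member comes to a barrier of 10.4 kcal/mol in electronic energy, the hydrogen member to one of 18.7 kcal/mol: the chloro member has the lower barrier, by 8.3 kcal/mol.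

In free energy the barrier is 24.1 kcal/mol for the chloro member and 30.7 kcal/mol for the hydrogen member: the chloro member has the lower barrier, by 6.6 kcal/mol.

The chloro member's barrier moves by +13.7 kcal/mol from electronic energy to free energy, the hydrogen member's by +12.0 kcal/mol; with its sign, as the hydrogen member's barrier less the chloro member's, the gap reads +8.3 kcal/mol and then +6.6 kcal/mol: a move of 1.7 kcal/mol.

Across 781 counted pairs of 884 reactions in this class, a barrier's move has a median size of 13.0 kcal/mol, a gap's move one of 0.4 kcal/mol, and eight of ten gaps move by no more than 0.8 kcal/mol; the order that is called in electronic energy, in 445 pairs, stands in free energy in 367, is turned round in none and is too close to call in 78; this pair is among those counted.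

As for a further pair of this class, the estimate of the gap in free energy is the gap in electronic energy, to within 0.8 kcal/mol in eight cases of ten; a barrier by itself moves by 13.0 kcal/mol in the median, at least twice as far as a gap (0.4 kcal/mol); these numbers are on the change of the kind of energy alone, not on how true the harmonic treatment is.

The gap of this pair moves by 1.7 kcal/mol, which lies beyond the 0.8 kcal/mol that covers eight cases of ten; the order of the two holds, with the chloro member the lower in electronic energy as in free energy.

How often such an estimate holds was counted on some computed cases of the class; for further cases it may hold less often.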